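`C/[N+:1]([CH2-:5])=[CH:6]/[C:8](C)=O.C/[CH:2]=[CH:7]\OC(F)(F)F`

Exam question: what does replacing the acetyl group on C6 of the dipole by a vinyl group do to the barrier and to the transition state of its cycloaddition?

Both reactions use the same alkene, `C/[CH:2]=[CH:7]\OC(F)(F)F`, with a methyl group on C2 and a trifluoromethoxy group on C7. Both dipoles have a methylene end C5, a central N1 bearing a methyl group, and C6 as the other end. In both reactions C6-C2 and C5-C7 form, so a five-membered ring closes. Drawn with labels, the acetyl member runs as `C/[N+:1]([CH2-:5])=[CH:6]/[C:8](C)=O.C/[CH:2]=[CH:7]\OC(F)(F)F>>C[N:1]1[CH2:5][C@H:7](OC(F)(F)F)[C@H:2](C)[C@H:6]1[C:8](C)=O` and the vinyl member as `C=C/[CH:6]=[N+:1](/C)[CH2-:5].C/[CH:2]=[CH:7]\OC(F)(F)F>>C=C[C@H:6]1[N:1](C)[CH2:5][C@H:7](OC(F)(F)F)[C@@H:2]1C`. The one change sits on C6 itself, an atom of the new C6-C2 bond: the acetyl group of `[CH2-]/[N+](C)=C\C(C)=O` stands where `C=C/C=[N+](\[CH2-])C` has the vinyl group.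

Three questions are open. How far does the barrier move between the two members? How do the two new bonds compare at each transition state? How does the charge on the reacting carbons differ?

Start with the barrier, where energies are given in electronic energy at ωB97M-V/def2-TZVP//B3LYP-D3(BJ)/def2-SVP in the gas phase and a barrier is counted from the separated molecules, unless something else is named. As computed, going from the acetyl member to the vinyl member lowers the barrier in electronic energy above the separated molecules at ωB97M-V/def2-TZVP//B3LYP-D3(BJ)/def2-SVP in the gas phase by 4.2 kcal/mol, from 7.3 kcal/mol to 3.1 kcal/mol.

Now the transition states, for which charges are IAO charges and bond orders are Wiberg bond orders in the IAO basis, at B3LYP-D3(BJ)/def2-SVP. The transition state is early in both members. The group stands on C6. The next bond to ask about is C6-C2. Here, the two members are about the same in the C6-C2 distance and the charge on C7, all at the transition state. Then comes C5-C7, at the other end of the dipole. In the optimised structures, C5-C7 at the transition state of the acetyl member, 2.18 Å, is shorter than that bond at the transition state of the vinyl member, 2.27 Å. Inside each transition state the two forming bonds stand side by side: C5-C7 at the transition state of the acetyl member, 2.18 Å, is shorter than C6-C2, 2.52 Å, and C6-C2 at the transition state of the vinyl member, 2.52 Å, is longer than C5-C7, 2.27 Å.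

The charges on the reacting carbons come next. Within the dipole, the charge on C6 at the transition state of the acetyl member, -0.19 e, is more negative than that at the transition state of the vinyl member, -0.12 e, while the charge on C5 at the transition state of the vinyl member, -0.25 e, is more negative than that at the transition state of the acetyl member, -0.19 e. On the alkene, the charge on C2 at the transition state of the acetyl member, -0.15 e, is more positive than that at the transition state of the vinyl member, -0.18 e.

Where does each step end? By the calculation, the reaction energy in electronic energy between the separate, relaxed molecules of the two sides at ωB97M-V/def2-TZVP//B3LYP-D3(BJ)/def2-SVP in the gas phase for the acetyl member, -57.4 kcal/mol, is higher than that for the vinyl member, -70.0 kcal/mol. For comparison, in the calculation, the barrier in electronic energy above the separated molecules at B3LYP-D3(BJ)/def2-SVP in the gas phase for the acetyl member, 3.0 kcal/mol, is higher than that for the vinyl member, 0.2 kcal/mol.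

Does the C5-C7 distance at the transition state go along with the barrier? In this pair the lower barrier in electronic energy above the separated molecules at ωB97M-V/def2-TZVP//B3LYP-D3(BJ)/def2-SVP in the gas phase goes with the longer C5-C7 distance at the transition state.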